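`[CH3:6][OH:7].COC[C:9](CC(C)C)=[O:5]>>[CH2:6]=[O:7].COC[C@H:9](CC(C)C)[OH:5]`

`[CH3:6][OH:7].COC[C:9](c1ccco1)=[O:5]>>[CH2:6]=[O:7].COC[C@H:9](c1ccco1)[OH:5]`

As drawn, from left to right, either reaction is an uncatalysed transfer of two hydrogens from an alcohol to a carbonyl group.

The single change between the two structures is the group on C9: an isobutyl group in the isobutyl member, a 2-furyl group in the 2-furyl member. The isobutyl group is bound to C9 through its methylene carbon; the 2-furyl group is a five-membered ring of four carbons and one oxygen, bound to C9 through the ring carbon next to that oxygen. The changed group thus sits directly on a reacting atom: C9 is the carbonyl carbon of a ketone, doubly bonded to O5, and its remaining neighbour is a methoxymethyl group, the same in both members. The alcohol in both reactions is methanol, with H6 on C6 and H7 on O7. Two bonds form and two break: H6-C6 breaks and H6-C9 forms, while O7-H7 breaks and H7-O5 forms. C6-O7 rises to a double bond, and C9-O5 drops to a single bond. The products are formaldehyde, made up of C6 and O7, and a secondary alcohol, in which C9 bears the former H6, the hydroxyl group of O5 and the former H7, the methoxymethyl group and the changed group.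

At 1.0 kcal/mol or less a gap counts as too close to call; both members' barriers are counted from the separated molecules; the energies at both levels rest on the geometries optimised at B3LYP-D3(BJ)/def2-SVP; all barriers here are electronic energies in the gas phase.

The barriers at M06-2X/def2-TZVP are 30.0 kcal/mol for the isobutyl member and 31.9 kcal/mol for the 2-furyl member: the isobutyl member has the lower barrier, by 1.9 kcal/mol.

The isobutyl member comes to a barrier of 31.3 kcal/mol at ωB97M-V/def2-TZVP, the 2-furyl member to one of 32.9 kcal/mol: the isobutyl member has the lower barrier, by 1.6 kcal/mol.

The change from M06-2X/def2-TZVP to ωB97M-V/def2-TZVP moves the isobutyl member's barrier by +1.3 kcal/mol and the 2-furyl member's by +1.0 kcal/mol; the gap between the two, counted as the 2-furyl member's barrier less the isobutyl member's, changes from +1.9 kcal/mol to +1.6 kcal/mol, by 0.3 kcal/mol.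

Over 250 counted pairs, made of 226 reactions of this class, a single barrier moves by a median of 1.3 kcal/mol, the gap of a pair by a median of 0.2 kcal/mol, signs left aside; eight of ten gaps stay within 0.3 kcal/mol; 124 of the pairs have a gap that is called at M06-2X/def2-TZVP: at ωB97M-V/def2-TZVP the order is kept in 112 of these, turned round in none and too close to call in 12; the count takes in this pair too.

As for a further pair of this class, the gap at M06-2X/def2-TZVP carries over to ωB97M-V/def2-TZVP as it is, within 0.3 kcal/mol in eight cases of ten; a single barrier is another matter: its median move, 1.3 kcal/mol, is at least twice the gap's, 0.2 kcal/mol; what is counted is what the change of level does to a pair's gap, not the error of either level.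

This pair's gap moves by 0.3 kcal/mol, within the allowance of 0.3 kcal/mol; the order of the two holds, with the isobutyl member the lower at M06-2X/def2-TZVP as at ωB97M-V/def2-TZVP.

How often such an estimate holds was counted on some computed cases of the class; for further cases it may hold less often.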